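What does this molecule do in the step below, and how high is the climb?

Let us begin with the drawing, `C[C@@H:3](c1ccc(C#N)cc1)/[CH:8]=[CH:6]\[CH:1]=[CH2:2]>>C/[C:3](c1ccc(C#N)cc1)=[CH:8]/[CH:6]=[CH:1]\[CH3:2]`, and read the left side slowly. C3 carries a methyl group, a benzene ring with a cyano group at its para position, and the hydrogen H3. Next to C3 stands C8, and from there the chain runs through C6 and C1 to the methylene end at C2. Now compare the right side. H3 has left C3 and sits on C2, which is now a methyl carbon. So H3-C3 breaks and H3-C2 forms. C3-C8 and C6-C1 each rise to a double bond, while C8-C6 and C1-C2 each drop to a single bond.

As drawn, from left to right, this step is a [1,5]-sigmatropic hydrogen shift.

Here is how a forecaster reasoned from these structures. The forecaster reasoned that this should be a single pericyclic event with no intermediate and one stage. The forecaster argued that cyclic hydrogen shifts should be rather symmetric, with H3 roughly midway between C3 and C2. The transition state was thought to be central. It expected the breaking of H3-C3 to run slightly ahead of the formation of H3-C2. The forecaster thought the barrier would owe its height to H3 bridging two carbons at once. The forecaster reasoned that the tertiary benzylic carbon C3 would ease the loss of H3, and it thought that conjugation in the product would lower the barrier too.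

With that in mind, let us walk along the path. The level is B3LYP-D3(BJ)/def2-SVP in the gas phase, the energies are given in electronic energy and a barrier is counted from the minimum at the reactant end of the path, unless something else is named. The bond orders are of Wiberg's kind, in the IAO basis and the charges are IAO charges.

Watch H3 between C2 and C3 on the climb: 27% of the way along the stretch of the path in which the bonds change, the electronic energy at B3LYP-D3(BJ)/def2-SVP in the gas phase lies 18.7 kcal/mol above the minimum at the reactant end of the path; H3-C2 measures 1.85 Å (bond order 0.10), H3-C3 measures 1.13 Å (0.80).

Where does the transition state lie? The transition state is reached at 53% of the stretch of the path in which the bonds change. The blind forecast that the transition state would be central holds: judged by how far the bond changes have come at the transition state, 50% on average (under 40% early, over 60% late), the transition state is central; the per cent of the stretch says where it lies on the way, which is another measure.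

And what of the order in which H3-C3 and H3-C2 change? The blind forecast that H3-C3 would change before H3-C2 along the path does not hold: along the path H3-C3 and H3-C2 change together. As for the shape of the path, the forecast that the path would run in one stage holds: the path runs in one stage.

How high is the barrier, then? The calculation arrives at a barrier of 35.9 kcal/mol at ωB97M-V/def2-TZVP//B3LYP-D3(BJ)/def2-SVP in the gas phase, in electronic energy, above the minimum at the reactant end of the path. Beside it stands a barrier of 30.7 kcal/mol at B3LYP-D3(BJ)/def2-SVP in the gas phase, in electronic energy, above the minimum at the reactant end of the path. The blind forecast of 30.0 kcal/mol for the barrier in electronic energy above the minimum at the reactant end of the path at B3LYP-D3(BJ)/def2-SVP in the gas phase lies 0.7 kcal/mol under the calculated value and counts as a hit.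

Past the transition state, look again at H3 between C2 and C3: 96% of the way along the stretch of the path in which the bonds change, the electronic energy at B3LYP-D3(BJ)/def2-SVP in the gas phase lies 12.2 kcal/mol above the minimum at the reactant end of the path; H3-C2 measures 1.11 Å (bond order 0.89), H3-C3 measures 2.04 Å (0.05).

The path goes on beyond the point at 96% of that stretch: the energy there is still 19.1 kcal/mol above the minimum at the product end of the path. The step has a -6.9 kcal/mol reaction energy at B3LYP-D3(BJ)/def2-SVP in the gas phase, in electronic energy, between the minima at the two ends of the path.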